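Let us put the step on the board and read it from left to right: `C/[N:7]=[CH:4]/[CH-:8][N+:1]#[C:6]C#N>>C[n:7]1[cH:4][cH:8][n:1][c:6]1C#N`. We start at one end of the chain. N7 carries a methyl group and a double bond to C4, and C4 carries one hydrogen. C4 is joined to C8, which bears one hydrogen and the formal negative charge. C8 is joined to N1, which bears the formal positive charge and a triple bond to C6. C6 carries the cyano group. As drawn, from left to right, this step is a ring closure of a C-imidoyl nitrile ylide to an imidazole.

Now we ask what the drawing demands. C6-N7 forms, and a ring of five atoms closes, with N7, C4, C8, N1 and C6 in it. The methyl group stays on N7, the cyano group stays on C6, and no bond breaks as drawn. Before we go on, a word on our terms: the bond orders are of Wiberg's kind, in the IAO basis and the charges are IAO charges.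

That gives us some questions for the saddle point. How long is C6-N7 there, and how far has it come? Where do C6-N1, C4-N7 and C8-C4 stand by then? Has charge moved between C6 and N7?

The optimised saddle point has C6-N7 measuring 2.76 Å at the transition state, set beside C6-N7 measuring 1.38 Å at the product end of the path. For the new bond, the calculation finds a C6-N7 bond order of 0.12 at the transition state, and C6-N7 has made 6% of its change in bond order. Along the chain we read a C6-N1 bond order of 2.07, a C4-N7 bond order of 1.79 and a C8-C4 bond order of 1.14.

Now the charges at the two ends of the new bond. We have C6 with a charge of 0.07 e at the reactant end of the path, beside C6 with a charge of 0.10 e at the transition state. On the other end we have N7 with a charge of -0.29 e at the reactant end of the path, beside N7 with a charge of -0.29 e at the transition state.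

Where between reactant and product does the saddle point lie? This is an early transition state.

That leaves the energies: how high is the climb, and where does the step end? Here the level is B3LYP-D3(BJ)/def2-SVP in the gas phase, energies are told in electronic energy and a barrier is measured from the minimum at the reactant end of the path, save where something else is named. The climb comes out as a 1.5 kcal/mol barrier at B3LYP-D3(BJ)/def2-SVP in the gas phase, in electronic energy, above the minimum at the reactant end of the path. The step closes with a -63.8 kcal/mol reaction energy at B3LYP-D3(BJ)/def2-SVP in the gas phase, in electronic energy, between the minima at the two ends of the path. B3LYP-D3(BJ)/def2-SVP puts this step's reaction energy too high: on the same geometries ωB97M-V/def2-TZVP gives -74.6 kcal/mol.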